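Start with the groups around the reacting atoms, and take the reaction exactly as drawn: `[O-][N+:9]([O-])=[C:4](c1cccc(Cl)c1)c1cccc(Cl)c1.[CH2:3]=[O:1]>>O=[N+:9]([O-])[C:4](c1cccc(Cl)c1)(c1cccc(Cl)c1)[CH2:3][O-:1]`. Partner A is `[O-][N+:9]([O-])=[C:4](c1cccc(Cl)c1)c1cccc(Cl)c1`, which bears C4 and N9, and partner B is `[CH2:3]=[O:1]`, which bears O1 and C3. What sits on C4? Two aromatic rings, each with a chlorine at the meta position, and N9, to which C4 is double-bonded; N9 in turn holds two oxygens. What sits on C3? Two hydrogens, and O1, joined to it by a double bond.

The step drawn here, read from left to right, is an addition of a nitronate to an aldehyde, the carbon-carbon step of the Henry reaction.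

You have the structures in front of you, so reason from them before you reach for any number. What has to change? One new bond has to form, C4-C3. In the product, C4 carries the two rings, N9 and C3. C4-N9 drops to a single bond, C3-O1 drops to a single bond, and the bond from N9 to one of its oxygens rises to a double bond. That leaves you with open questions. Where does the new bond stand at the saddle point? Which partner hands over electrons? What does it cost to bring each partner into shape?

Take the geometry now. The saddle point has C4-C3 at 1.90 Å at the transition state, and you can set that beside C4-C3 at 1.66 Å at the product end of the path. The charges are IAO charges and the bond orders are of Wiberg's kind, in the IAO basis, at B3LYP-D3(BJ)/ma-def2-SVP (with p functions on hydrogen). How far have these bonds come? The optimised structure shows a C4-C3 bond order of 0.56 at the transition state, a C4-N9 bond order of 1.02 and a C3-O1 bond order of 1.41. C4-C3 stands at 68% of its change in bond order, and the saddle point is late. How many stages does the path have? The path has a single stage.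

Now stay at the same point on the path and turn to the electrons. Which way do they go? Partner A has given up 0.50 e of charge at the transition state, and partner B has taken up 0.50 e of charge at the transition state. Which pairing of frontier orbitals lies closer in energy? The gap from the HOMO of partner B to the LUMO of partner A at B3LYP-D3(BJ)/ma-def2-SVP (with p functions on hydrogen), 6.4 eV, is larger than the gap from the HOMO of partner A to the LUMO of partner B at B3LYP-D3(BJ)/ma-def2-SVP (with p functions on hydrogen), 3.6 eV.

Now for the energies. The level is ωB97M-V/def2-TZVP//B3LYP-D3(BJ)/ma-def2-SVP (with p functions on hydrogen) in a conductor-like polarizable continuum model of dimethyl sulfoxide, the energies are given in electronic energy and a barrier is counted from the separated molecules, unless something else is named; the geometries were optimised in that medium too. How high is the climb to the saddle point? The calculation gives a 2.2 kcal/mol barrier at ωB97M-V/def2-TZVP//B3LYP-D3(BJ)/ma-def2-SVP (with p functions on hydrogen) in a conductor-like polarizable continuum model of dimethyl sulfoxide, in electronic energy, above the separated molecules. Which partner costs the greater distortion? The electronic distortion energy of partner B at B3LYP-D3(BJ)/ma-def2-SVP (with p functions on hydrogen) in a conductor-like polarizable continuum model of dimethyl sulfoxide, 14.7 kcal/mol, is larger than that of partner A, 12.9 kcal/mol. And what do the bent partners gain from each other? The 12.9 kcal/mol of electronic energy to distort partner A, the 14.7 kcal/mol of electronic energy to distort partner B and the electronic interaction energy of -24.5 kcal/mol between them add up to the barrier of 3.1 kcal/mol in electronic energy above the separated molecules at B3LYP-D3(BJ)/ma-def2-SVP (with p functions on hydrogen) in a conductor-like polarizable continuum model of dimethyl sulfoxide.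

One question remains: where does the step end, with C4-C3 in place and O1 bound to C3 alone? The step comes out with a reaction energy of -1.4 kcal/mol at ωB97M-V/def2-TZVP//B3LYP-D3(BJ)/ma-def2-SVP (with p functions on hydrogen) in a conductor-like polarizable continuum model of dimethyl sulfoxide, in electronic energy, between the separate, relaxed molecules of the two sides.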